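`N#C/[CH:1]=[CH:4]\[CH2:3][O:7][CH:8]=[CH2:9]>>N#C[C@H:1]([CH2:9][CH:8]=[O:7])[CH:4]=[CH2:3]`

`C[Si](C)(C)/[CH:1]=[CH:4]\[CH2:3][O:7][CH:8]=[CH2:9]>>C[Si](C)(C)[C@H:1]([CH2:9][CH:8]=[O:7])[CH:4]=[CH2:3]`

As drawn, from left to right, either reaction is a Claisen-type [3,3]-sigmatropic rearrangement of an allyl vinyl or allyl aryl ether, sulfide or amine.

One swap between these two structures: the cyano member has a cyano group on C1, and the trimethylsilyl member has a trimethylsilyl group there, attached through silicon. Everything else is shared, so one description does for both. Each reactant is an open chain with a double bond between C1 and C4, the group and C3 standing cis across it. C4 carries C3, a methylene, and C3 is bonded to O7, the ether oxygen. O7 is bonded to C8, and a double bond joins C8 to C9, the terminal methylene.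

Bond changes, in the same step: C9-C1 forms and O7-C3 breaks. C8-O7 rises to a double bond, as does C3-C4, while C9-C8 and C4-C1 each drop to a single bond. The reacting atoms make a ring of six, a chair at the transition state. Note the site: the changed group stands directly on C1, one end of the new bond C9-C1, an atom that gains a bond.

Each product is an aldehyde, with C8 as the carbonyl carbon and O7 as its oxygen. C9 is now a methylene linking C8 to C1, and C1 is a stereocentre carrying the group, a hydrogen, C9 and a terminal alkene made of C4 and C3.

No structure is optimised anew for either level: the geometries are those of B3LYP-D3(BJ)/def2-SVP; no lower barrier is named where the two lie within 1.0 kcal/mol; for either member a barrier is the height above the reactant at its lowest located minimum; the kind of energy and the medium stay the same throughout: electronic energy, in the gas phase.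

For the cyano member the barrier at B3LYP-D3(BJ)/def2-SVP is 29.2 kcal/mol, for the trimethylsilyl member it is 27.5 kcal/mol; between the two lies a gap of 1.7 kcal/mol, the trimethylsilyl member being the lower.

At ωB97M-V/def2-TZVP the calculation gives 34.9 kcal/mol for the cyano member and 33.5 kcal/mol for the trimethylsilyl member: the trimethylsilyl member has the lower one, by 1.4 kcal/mol.

From B3LYP-D3(BJ)/def2-SVP to ωB97M-V/def2-TZVP the cyano member's barrier moves by +5.7 kcal/mol and the trimethylsilyl member's by +6.0 kcal/mol; with its sign, as the trimethylsilyl member's barrier less the cyano member's, the gap reads -1.7 kcal/mol and then -1.4 kcal/mol: a move of 0.3 kcal/mol.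

With 1,459 pairs of 1,490 reactions of this class counted, a single barrier moves by a median of 6.2 kcal/mol, the gap of a pair by a median of 0.5 kcal/mol, signs left aside; eight of ten gaps keep within 1.1 kcal/mol; counted over the 841 pairs whose gap is called at B3LYP-D3(BJ)/def2-SVP: the same order at ωB97M-V/def2-TZVP in 701, the other order in 2, too close to call in 138; the count holds this pair too.

For a further pair of this class, the estimate of the gap at ωB97M-V/def2-TZVP is the gap at B3LYP-D3(BJ)/def2-SVP, to within 1.1 kcal/mol in eight cases of ten; against a gap's 0.5 kcal/mol, a barrier's own median move is 6.2 kcal/mol: twice as much or more; the 1.1 kcal/mol comes from the spread of the gaps' moves and holds nothing of the error of either level.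

Worked on this pair: a move of 0.3 kcal/mol, within the 1.1 kcal/mol that eight of ten keep; the trimethylsilyl member has the lower barrier at B3LYP-D3(BJ)/def2-SVP and at ωB97M-V/def2-TZVP alike: the order holds.

How often such an estimate holds was counted on some computed cases of the class; for further cases it may hold less often.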